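Read the drawing before trusting anything else: `C[BH-:4](C)[N+:1](c1ccc(Cl)cc1)=[CH2:9]>>C[B:4](C)[N:1](c1ccc(Cl)cc1)[CH3:9]`.

On the left, B4 carries two methyl groups and the hydrogen H4, and it bears a formal minus charge. Its neighbour N1 bears a formal plus charge; N1 carries a chlorophenyl ring, with the chlorine para to N1, and a double bond to the methylene carbon C9. On the right, B4 still carries its two methyl groups and is still bonded to N1, the formal charges are gone, and C9 has become a methyl group on N1, with the former H4 as its third hydrogen. B4 thus goes from four bonds to three, and C9 keeps its two hydrogens and gains H4.

Check what the drawing demands. H4-C9 is a new bond, B4-H4 breaks, and C9-N1 drops to a single bond. B4 and C9 are both bonded to N1, so H4 moves between the two neighbours of N1.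

As drawn, from left to right, this step is a hydride shift from boron to carbon in the Lewis adduct of a borane and an imine. The step starts from the Lewis adduct of the borane and the imine, and the B-N bond stays; this calculation treats that adduct alone, in the gas phase.

From here on each claim rests on the calculation, and its terms come first. Barriers are counted from the minimum at the reactant end of the path; unless something else is named they are given in electronic energy, in the gas phase, at B3LYP-D3(BJ)/def2-SVP. The bond orders are of Wiberg's kind, in the IAO basis.

How high must the energy climb for H4 to pass from B4 to C9? The calculation gives a 23.4 kcal/mol barrier in electronic energy above the minimum at the reactant end of the path at B3LYP-D3(BJ)/def2-SVP in the gas phase, and beside it stands a 24.2 kcal/mol barrier in electronic energy above the minimum at the reactant end of the path at ωB97M-V/def2-TZVP//B3LYP-D3(BJ)/def2-SVP in the gas phase.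

Where does the transition state lie? The transition state lies at 20% of the stretch of the path in which the bonds change.

How far have B4-H4 and H4-C9 changed at the transition state? The two forming and breaking bonds have made 14% of their change in bond order at the transition state, on average: by that measure (under 40% early, over 60% late) it is early; where it lies on the way, in per cent of the stretch, is another measure. The path has a single stage.

Go on with H4, the atom that moves between B4 and C9. How firmly do B4 and C9 each hold H4 past the transition state? In the calculation, 48% into the stretch of the path in which the bonds change, the electronic energy at B3LYP-D3(BJ)/def2-SVP in the gas phase stands at 17.6 kcal/mol above the minimum at the reactant end of the path; H4-C9 is 1.49 Å long (bond order 0.38), B4-H4 is 1.37 Å long (0.48).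

What is left of B4-H4 further along, and what has H4-C9 become there? On the computed path, 96% into that stretch the energy stands at -11.5 kcal/mol; H4-C9 is 1.12 Å long (bond order 0.88), B4-H4 is 1.94 Å long (0.05).

The point at 96% of that stretch is not the path's end: its energy stands 27.6 kcal/mol above the minimum at the product end of the path. The step as a whole carries a -39.1 kcal/mol reaction energy in electronic energy between the minima at the two ends of the path at B3LYP-D3(BJ)/def2-SVP in the gas phase.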